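The forecaster thought of a strongly polarized match as soon as the two structures came into view. The reaction as drawn is `CC(C)[C:2](=[O:4])[CH:5]=[C:7]=[O:3].CO[C:8]#[CH:6]>>CO[c:8]1[o:4][c:2](C(C)C)[cH:5][c:7](=[O:3])[cH:6]1`.

The step drawn here, read from left to right, is a [4+2] cycloaddition of an alpha-oxoketene with an alkyne to a 4H-pyran-4-one. Here partner A is `CC(C)[C:2](=[O:4])[CH:5]=[C:7]=[O:3]`, which bears C2, O3, O4, C5 and C7, and partner B is `[CH:6]#[C:8]OC`, which bears C6 and C8. In partner A the ketone oxygen O4 sits on C2, which also bears the isopropyl group. C5 links C2 to C7, and C7 carries the ketene oxygen O3. In partner B a triple bond joins C6 and C8, with the methoxy group on C8 and a hydrogen on C6. Two bonds form, O4-C8 and C7-C6, and the product holds a six-membered ring.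

How were the two ends expected to meet? The forecaster judged C7 to be the most electrophilic site of partner A. It reasoned that the methoxy group would make C6 the nucleophilic end of partner B. The forecaster pictured C6 attacking C7 first. Negative charge would then sit on O4 and O3, while the methoxy oxygen should stabilize positive charge on C8. In the forecaster's view O4 would close onto C8 only after that.

What should the transition state look like? The forecaster concluded that it would be early, with the system still looking largely like the two separate molecules. It expected C7-C6 to be partly made at that point and O4-C8 to stay at a distance that looks nonbonded.

And how high should the climb be? The forecaster thought the strong match should ease the intrinsic barrier. It expected the cost of bringing two molecules together to add to that in free energy.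

Now the saddle point itself, which has a single imaginary frequency of 255i cm-1. In the calculation, the path runs in one stage. The optimised structure has a C7-C6 distance of 2.10 Å at the transition state. The forecast of 2.10 Å for C7-C6 was exactly right, which counts as a hit. The second new bond comes out with an O4-C8 distance of 2.63 Å. The forecast of 2.80 Å for O4-C8 was 0.17 Å too long. For scale, the finished ring has a C7-C6 distance of 1.46 Å at the product end of the path and an O4-C8 distance of 1.35 Å.

Distances alone leave open how much bonding exists at the saddle point. The charges are IAO charges and the bond orders are of Wiberg's kind, in the IAO basis, at B3LYP-D3(BJ)/def2-SVP. The two new bonds carry a C7-C6 bond order of 0.31 at the transition state and an O4-C8 bond order of 0.03. Measured against the whole path, C7-C6 stands at 28% of its change in bond order, and O4-C8 stands at 3% of its change in bond order. As for the sequence, along the path C7-C6 changes before O4-C8. The two forming bonds have made 15% of their change in bond order on average at the transition state. The blind forecast that the transition state would be early holds: the saddle point is early.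

Which way does charge move between the molecules on the way up? At the saddle point, partner B has given up 0.23 e of charge at the transition state, and partner A has taken up 0.23 e of charge at the transition state.

That leaves the energies. Energies are given in free energy (low modes after Grimme, 1 M) at PBE0-D3(BJ)/def2-TZVP//B3LYP-D3(BJ)/def2-SVP in the gas phase, unless something else is named, and a barrier is counted from the separated molecules. Where does the path end? It ends with a -58.5 kcal/mol reaction energy in free energy (low modes after Grimme, 1 M) between the separate, relaxed molecules of the two sides at PBE0-D3(BJ)/def2-TZVP//B3LYP-D3(BJ)/def2-SVP in the gas phase.

What goes into the climb in electronic energy, with each partner bent into its saddle-point shape? Here the 17.2 kcal/mol of electronic energy to distort partner A, the 5.6 kcal/mol of electronic energy to distort partner B and the electronic interaction energy of -18.8 kcal/mol between them add up to the barrier of 4.0 kcal/mol in electronic energy above the separated molecules at B3LYP-D3(BJ)/def2-SVP in the gas phase.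

The free-energy climb comes last, over the same structures at several levels. Keeping the structures of the saddle point and of the minima on both sides as B3LYP-D3(BJ)/def2-SVP gave them, the barrier in free energy (low modes after Grimme, 1 M) above the separated molecules in the gas phase is 15.8 kcal/mol at B3LYP-D3(BJ)/def2-SVP, 20.0 kcal/mol at B3LYP/6-31G(d), 19.7 kcal/mol at M06-2X/6-31G(d), 22.1 kcal/mol at ωB97X-D/6-311+G(d,p) and 18.7 kcal/mol at PBE0-D3(BJ)/def2-TZVP. The blind forecast of 17.0 kcal/mol for the barrier in free energy (low modes after Grimme, 1 M) above the separated molecules at PBE0-D3(BJ)/def2-TZVP//B3LYP-D3(BJ)/def2-SVP in the gas phase was 1.7 kcal/mol too low, which counts as a hit.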